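A: Here is the step as drawn: `Cc1cccc([C:9](C)=[O+:3][BH-:1](C)C)c1>>Cc1cccc([C@@H:9](C)[O:3][B:1](C)C)c1`. On the left, B1 bears two methyl groups and H1, and it is bonded to O3. O3 is double-bonded to C9. C9 bears a methyl group and an aryl ring, and that ring has a methyl group of its own, meta to C9. O3 carries a formal plus charge and B1 a formal minus charge.

B: Which bonds must change?

A: H1-C9 forms, B1-H1 breaks, and C9-O3 drops to a single bond.

A: The step drawn here, read from left to right, is a hydride shift from boron to carbon in the Lewis adduct of a borane and a carbonyl compound.

B: What would one expect of the barrier from the structures alone?

A: The forecaster reasoned that the aryl ring and the methyl group on C9 would blunt the electrophilicity of that carbon. It reasoned, mistakenly, that the two methyl groups on boron would make B1 a poorer hydride donor, when alkyl groups in fact make a four-coordinate boron a better one. On the forecaster's premises, both effects should nudge the barrier upward. The forecaster reasoned that the hydride would be held right next to its target.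

B: And the energy of the whole step?

A: The forecaster expected a strong release of energy. It argued that the separation of formal charge would be erased. It reasoned that a weak B1-H1 bond would be exchanged for a strong H1-C9 bond. The boron-oxygen link should become a genuine covalent bond. The loss of the carbonyl pi bond and of its conjugation with the ring should trim the release somewhat.

B: So how high is the barrier?

A: Energies are given in electronic energy at ωB97M-V/def2-TZVP//B3LYP-D3(BJ)/def2-SVP in the gas phase, unless something else is named, and a barrier is counted from the reactant at its lowest located minimum. The calculation finds an 11.9 kcal/mol barrier in electronic energy above the reactant at its lowest located minimum at ωB97M-V/def2-TZVP//B3LYP-D3(BJ)/def2-SVP in the gas phase. The blind forecast of 15.0 kcal/mol for the barrier in electronic energy above the reactant at its lowest located minimum at ωB97M-V/def2-TZVP//B3LYP-D3(BJ)/def2-SVP in the gas phase was 3.1 kcal/mol too high.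

B: Is there another starting point for the count?

A: The minimum at the reactant end of the path is one, and from there the saddle point stands as an 11.9 kcal/mol barrier in electronic energy above the minimum at the reactant end of the path at ωB97M-V/def2-TZVP//B3LYP-D3(BJ)/def2-SVP in the gas phase.

B: What happens on other levels?

A: Keeping the structures of the saddle point and of the minima on both sides as B3LYP-D3(BJ)/def2-SVP gave them, the barrier in electronic energy above the reactant at its lowest located minimum in the gas phase is 13.2 kcal/mol at B3LYP-D3(BJ)/def2-SVP, 15.1 kcal/mol at B3LYP/6-31G(d), 12.5 kcal/mol at ωB97X-D/6-311+G(d,p) and 11.9 kcal/mol at ωB97M-V/def2-TZVP.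

B: How do two of those stand against the level of the geometry?

A: Set against B3LYP-D3(BJ)/def2-SVP, B3LYP/6-31G(d)//B3LYP-D3(BJ)/def2-SVP raises the barrier, counted from the reactant at its lowest located minimum, by 1.9 kcal/mol, both in electronic energy in the gas phase. Set against B3LYP-D3(BJ)/def2-SVP, ωB97X-D/6-311+G(d,p)//B3LYP-D3(BJ)/def2-SVP moves the barrier, counted from the reactant at its lowest located minimum, by 0.7 kcal/mol, which counts as about the same, both in electronic energy in the gas phase.

B: What do continuum solvents do to the barrier?

A: Going from the gas phase to a conductor-like polarizable continuum model of toluene at B3LYP-D3(BJ)/def2-SVP, in electronic energy, raises the barrier, counted from the reactant at its lowest located minimum, by 1.1 kcal/mol. Going from the gas phase to the SMD (solvation model based on density) continuum model of toluene at B3LYP-D3(BJ)/def2-SVP, in electronic energy, raises the barrier, counted from the reactant at its lowest located minimum, by 1.5 kcal/mol.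

B: And the second solvent?

A: Going from the gas phase to a conductor-like polarizable continuum model of acetonitrile at B3LYP-D3(BJ)/def2-SVP, in electronic energy, raises the barrier, counted from the reactant at its lowest located minimum, by 1.9 kcal/mol. Going from the gas phase to the SMD (solvation model based on density) continuum model of acetonitrile at B3LYP-D3(BJ)/def2-SVP, in electronic energy, raises the barrier, counted from the reactant at its lowest located minimum, by 2.8 kcal/mol.

B: Where does the step lead?

A: The step has a reaction energy in electronic energy between the minima at the two ends of the path at B3LYP-D3(BJ)/def2-SVP in the gas phase that comes to -36.2 kcal/mol. It also has a reaction energy in electronic energy between the minima at the two ends of the path at ωB97M-V/def2-TZVP//B3LYP-D3(BJ)/def2-SVP in the gas phase that comes to -38.3 kcal/mol. The reaction shows a reaction energy in electronic energy between the separate, relaxed molecules of the two sides at ωB97M-V/def2-TZVP//B3LYP-D3(BJ)/def2-SVP in the gas phase that comes to -39.2 kcal/mol. The blind forecast of -37.0 kcal/mol for the reaction energy in electronic energy between the separate, relaxed molecules of the two sides at ωB97M-V/def2-TZVP//B3LYP-D3(BJ)/def2-SVP in the gas phase was 2.2 kcal/mol too high.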